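Here is the structure behind your question about how its ring moves: `[CH2:9]1[CH:8]([CH2:10][CH2:2][N:3]([CH2:6]1)[C:11]([CH3:7])=[O:5])[c:4]1nc2cc([N+](=O)[O-])ccc2[nH:1]1`. Start at the nitro group on the benzene ring and cross into the fused imidazole ring, whose nitrogen carries H1. Its carbon C4, bonded to both ring nitrogens, leads by a single bond to C8. C8 belongs to the saturated ring of six atoms, C2-C10-C8-C9-C6-N3, and N3 carries the acetyl group, with C11 bonded to O5 and to the methyl carbon C7. Those six ring atoms are the moving part. The motion is a piperidine ring passing out of its chair. The chair is the one in which C4 on C8 is axial. The path starts from this chair, which need not be the lower one. A neural network potential named OrbMol v2 gave energies and geometries.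

The forecaster saw only the drawing and the motion, and began from the cost of taking a plain saturated carbocycle of this size out of its chair. The forecaster then reduced that cost for N3, reasoning that the acetyl group held this nitrogen almost flat, which left the ring torsions around it cheap to change, with some strain at C2 and C6 against the acetyl group. A second reduction came from the starting chair, where C4 axial on C8 was judged the less favoured arrangement, with the flat heteroaryl group pressing on ring carbons and on axial hydrogens at C2 and C6, and part of that strain was thought to be released as the ring twisted. The forecaster added that the aryl group could rotate to keep its edge away from the ring. The nitro group was dismissed as too remote to matter. H1 was thought able to reach toward O5 in a boat-like form, but over so long a distance that it would help the end form more than the barrier.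

Now the path itself. The two minima are a chair and a twist-boat. The ring's puckering amplitude goes from 0.56 Å in the chair to 0.58 Å in the transition structure and to 0.78 Å in the twist-boat. The group joined through C8-C4 turns as well. In the chair the contact H1···O5 is 6.5 Å, at the transition state 4.9 Å, in the twist-boat 2.3 Å. The twist about C11-N3 (zero when flat) measures about 5° at the saddle point. The measure is gas-phase electronic energy, from the first minimum, where nothing else is named. The calculation yields a climb of 6.0 kcal/mol in electronic energy to the saddle point and a free energy barrier of 6.4 kcal/mol at 298 K (Grimme's treatment of low modes). The barrier rests on one initial conformer. The forecast of 9.0 kcal/mol for the barrier in electronic energy was 3.0 kcal/mol too high. The potential stands in for ωB97M-V in def2-TZVPD. End minus start is -0.7 kcal/mol in electronic energy, too little to call one the lower. In free energy at 298 K the end lies at 0.3 kcal/mol against the start. This is the first leg of a ring inversion; the way on to the other chair was not computed.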